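The bonds to be made and broken stand in the labelled reaction `CN(C)C(=O)[C@@H:5]([CH3:4])[N+:1](C)(C)[O-:2]>>CN(C)C(=O)[CH:5]=[CH2:4].C[N:1](C)[OH:2]`. The step drawn here, read from left to right, is a Cope elimination. H4-O2 forms, and H4-C4 and C5-N1 break. C4-C5 rises to a double bond. The left side is a single molecule, `[CH3:4][C@H:5](C(=O)N(C)C)[N+:1](C)(C)[O-:2]`, a tertiary amide in which C5 stands next to the carbonyl carbon and is a stereocentre as drawn. C5 bears one hydrogen and the nitrogen N1, which has two methyl groups and a formal positive charge. The oxygen O2 on N1 has a formal negative charge, and the molecule as a whole is neutral. C4 is a methyl carbon, and H4 is one of its three hydrogens. The right side holds two molecules. The first, `[CH2:4]=[CH:5]C(=O)N(C)C`, is an unsaturated amide with C4 as its methylene end, and C5 is no longer a stereocentre in it. The second, `C[N:1](C)[OH:2]`, is a hydroxylamine: O2 now bears the former H4, and neither N1 nor O2 has a formal charge. The oxygen that carried the negative charge on the left is thus the atom that takes up the hydrogen from C4, and the nitrogen that carried the positive charge is the atom that parts from C5. Both reaction energies are taken between the separate, relaxed molecules of the two sides, the reactant side's energy being taken off the product side's; geometries, harmonic frequencies and energies are all computed at B3LYP-D3(BJ)/def2-SVP in the gas phase; throughout this class one molecule becomes two. For this step the calculation gives a reaction energy of 10.6 kcal/mol in electronic energy and of 6.6 kcal/mol with zero-point energy: its correction is -4.0 kcal/mol. Every vibration keeps some energy even at absolute zero, its zero-point energy; two molecules made from one have fewer vibrations together than the one had. Taking every class together, over 8,144 computed steps in which one molecule becomes two, none larger than 24 non-hydrogen atoms, the corrections have their median at -3.8 kcal/mol; -5.0 kcal/mol to -2.4 kcal/mol holds four in five; a step of an unknown class can go by this: take 3.8 kcal/mol off its electronic reaction energy, give or take 1.4 kcal/mol. Narrowed to this class (66 counted steps) the median correction is -4.0 kcal/mol and four in five fall between -4.3 kcal/mol and -3.6 kcal/mol; this step lies inside that range. With the class known, take 4.0 kcal/mol off a further step's electronic reaction energy to get the one with zero-point energy, with a margin of 0.4 kcal/mol (how far that range reaches from its median); what the margin covers is the correction's spread, not the error of a reaction energy. On this step, by the count of molecules alone, 10.6 kcal/mol less 3.8 kcal/mol gives 6.8 kcal/mol, 0.2 kcal/mol from the computed 6.6 kcal/mol: inside the count's margin of 1.4 kcal/mol. With the class's median, 10.6 kcal/mol less 4.0 kcal/mol, the estimate for this step, 6.6 kcal/mol, meets the computed value to the tenth; on this step the class's rule is the closer of the two.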